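From `C=C[N:2]=[N+:7]=[N-:4].c1cc(C[C:5]#[CH:1])co1>>C=C[n:2]1[n:7][n:4][cH:1][c:5]1Cc1ccoc1` the job is plain: make N2-C5 and make N4-C1. I read that drawing the way I read any ring closure: which atoms end up joined to which? The drawing breaks no bond outright. C5-C1 and N7-N4 stay joined and end up as bonds of the new ring. The alkyne `[CH:1]#[C:5]Cc1ccoc1` brings two carbons: C1 carries a hydrogen, and C5 carries the methylene that leads to the furan ring. The azide brings three nitrogens in a chain, N2, N7 and N4, with its substituent on N2. The product `C=C[n:2]1[n:7][n:4][cH:1][c:5]1Cc1ccoc1` has a five-membered ring of N2, N7, N4, C1 and C5. In that ring the substituent on N2 and the methylene on C5 stand on neighbouring atoms, and the hydrogen-bearing C1 stands next to N4. Neither of the new bonds touches the furan ring.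

Five azides go through this same closure with this same alkyne, and the one thing that changes is the group on N2: vinyl in `C=C[N:2]=[N+:7]=[N-:4]`, methyl in `C[N:2]=[N+:7]=[N-:4]`, methoxymethyl in `COC[N:2]=[N+:7]=[N-:4]`, allyl in `C=CC[N:2]=[N+:7]=[N-:4]` and ethyl in `CC[N:2]=[N+:7]=[N-:4]`. That group sits directly on one of the atoms that takes up a new bond. Read as drawn, the five fall into two sets by the carbon attached to N2. In the vinyl member that carbon carries a double bond. In the other four it has single bonds alone. Within those four, the methyl group stops at that carbon, while the ethyl, methoxymethyl and allyl groups each put a methylene on N2 with something beyond it: a methyl, an oxygen, a carbon-carbon double bond. The allyl group holds the same kind of double bond as the vinyl group, with a methylene between it and N2.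

That leaves me with some open questions. Does a double bond right on N2 change the height of the climb, and does a methylene between N2 and the double bond change it again? Does an oxygen one carbon away from N2 do anything? And beyond the barrier, what else moves when the group changes?

Before any number, the ground rules: unless something else is named, an energy here is an electronic energy at ωB97M-V/def2-TZVP on geometries from B3LYP-D3(BJ)/def2-SVP in the gas phase and a barrier is counted from the separated molecules. Start with the vinyl and methyl groups, the two that differ at the carbon on N2: the barrier in electronic energy above the separated molecules at ωB97M-V/def2-TZVP//B3LYP-D3(BJ)/def2-SVP in the gas phase for the vinyl member, 19.1 kcal/mol, and that for the methyl member, 18.7 kcal/mol, are about the same. A methylene on N2 with an oxygen or a double bond beyond it comes next: the barrier in electronic energy above the separated molecules at ωB97M-V/def2-TZVP//B3LYP-D3(BJ)/def2-SVP in the gas phase for the methoxymethyl member, 17.9 kcal/mol, and that for the allyl member, 17.7 kcal/mol, are about the same. The ethyl group stands beside these with an 18.1 kcal/mol barrier in electronic energy above the separated molecules at ωB97M-V/def2-TZVP//B3LYP-D3(BJ)/def2-SVP in the gas phase for the ethyl member. The calculation finds a range of 1.4 kcal/mol between the lowest and the highest value of the barrier in electronic energy above the separated molecules at ωB97M-V/def2-TZVP//B3LYP-D3(BJ)/def2-SVP in the gas phase in the series.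

A barrier is one side of the question, and the finished ring is the other. In the product the vinyl double bond sits directly on a ring nitrogen, and in the other four a saturated carbon does. What does the step release once the ring stands, and does the group on N2 make a difference there? In rising order of the reaction energy in electronic energy between the separate, relaxed molecules of the two sides at ωB97M-V/def2-TZVP//B3LYP-D3(BJ)/def2-SVP in the gas phase: the allyl member, -77.3 kcal/mol, and the ethyl member, -77.0 kcal/mol, and the methoxymethyl member, -77.0 kcal/mol, and the methyl member, -76.5 kcal/mol, about the same; the vinyl member, -72.6 kcal/mol.

The next quantity lies at the top of the climb, in the geometry. How far apart are the atoms that have to join when the system passes the transition state? The optimised structure has 2.25 Å for N2-C5 and 2.12 Å for N4-C1 at the transition state of the vinyl member. Among the groups with a saturated carbon on N2, N4-C1 at the transition state of the methyl member, 2.13 Å, is shorter than N2-C5, 2.23 Å, and N4-C1 at the transition state of the methoxymethyl member, 2.12 Å, is shorter than N2-C5, 2.21 Å. The ethyl and allyl groups come next: N2-C5 at the transition state of the ethyl member, 2.21 Å, is longer than N4-C1, 2.13 Å, and N2-C5 at the transition state of the allyl member, 2.21 Å, is longer than N4-C1, 2.14 Å.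

Distances leave one question open, and it needs a second measure. The bond orders are of Wiberg's kind, in the IAO basis, at B3LYP-D3(BJ)/def2-SVP. How much of each new bond is in place at the transition state, N2-C5 against N4-C1? N2-C5 stands at 20% of its change in bond order at the transition state of the vinyl member, and N4-C1 stands at 25% of its change in bond order. Turning to the methyl and methoxymethyl groups, N4-C1 and N2-C5 are about equally far along at the transition state of the methyl member, and N4-C1 and N2-C5 are about equally far along at the transition state of the methoxymethyl member. The ethyl and allyl groups complete the set: at the transition state of the ethyl member, N4-C1 and N2-C5 are about equally far along, and N4-C1 and N2-C5 are about equally far along at the transition state of the allyl member.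

One last question for a chemist planning this ring closure: where along the whole path does the transition state sit? The transition state is early in all five members.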